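`N#C[C:6]1=[C:4](c2cc(F)cc(F)c2)[O:1][C:10](=[O:2])[C:8]1=[O:5]`

I start with what hangs on the ring. C6 carries the cyano group. C4 carries the difluorophenyl group and is double-bonded to C6. C8 holds the ketone oxygen O5, and C10 holds the carbonyl oxygen O2. O1 bridges C4 and C10, and C10 is bonded to C8. The ring in the reactant has five members.

Now I write the step down: `N#C[C:6]1=[C:4](c2cc(F)cc(F)c2)[O:1][C:10](=[O:2])[C:8]1=[O:5]>>N#C[C:6]([C:4](c1cc(F)cc(F)c1)=[O:1])=[C:8]=[O:5].[C-:10]#[O+:2]`.

As drawn, from left to right, this step is a loss of carbon monoxide from a furan-2,3-dione to an alpha-oxoketene.

I commit to the bookkeeping. Two bonds break as drawn, O1-C10 and C10-C8. C10 and O2 leave as carbon monoxide, and C10-O2 rises to a triple bond. O1-C4 rises to a double bond. C6-C4 drops to a single bond. C8-C6 rises to a double bond.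

The forecaster reasoned that the link between two carbonyl carbons was weak. C10-C8 should stretch first, with help from the cyano group. O1-C10 should lag, since the lone pair of O1 would give it partial double-bond character. It should give way only once C10 had lost its other partner. The forecaster expected one barrier crossed in two recognizable phases. The forecaster reasoned that two fragments from one closed ring made the step strongly endothermic; it concluded that the transition state would resemble the products and lie late. The forecaster thought that a ring like this would need thermal activation and that cyano and aryl conjugation would lower the cost.

Now I follow the path from the reactant end. The setting, unless another is named: electronic energy, B3LYP-D3(BJ)/def2-SVP, the gas phase, with a barrier measured from the minimum at the reactant end of the path. Bond orders are Wiberg bond orders in the IAO basis and charges are IAO charges.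

I fix my eye on O1-C10 and C10-C8: at 26% of the stretch of the path in which the bonds change, the electronic energy at B3LYP-D3(BJ)/def2-SVP in the gas phase is 23.2 kcal/mol above the minimum at the reactant end of the path, with O1-C10 at 1.86 Å (bond order 0.45), C10-C8 at 1.75 Å (0.70).

Where does the transition state lie? The transition state is reached at 57% of the stretch of the path in which the bonds change. The blind forecast that the transition state would be late holds: the two breaking bonds have made 76% of their change in bond order at the transition state, on average: by that measure (under 40% early, over 60% late) it is late; where it lies on the way, in per cent of the stretch, is another measure.

Do the two breaking bonds change together or one after the other? O1-C10 is half changed at 24% of the stretch of the path in which the bonds change, and C10-C8 is half changed at 44% of that stretch. As to the sequence, the blind forecast that C10-C8 would change before O1-C10 along the path does not hold: along the path C10-C8 lags behind O1-C10.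

What shape does the path have? The forecast that the path would run in two stages holds: the path runs in two stages through a single transition state, with no minimum between them.

How high is the barrier? The calculation gives the step a barrier that comes to 28.3 kcal/mol above the minimum at the reactant end of the path, in electronic energy at ωB97M-V/def2-TZVP//B3LYP-D3(BJ)/def2-SVP in the gas phase. The path itself shows a barrier that comes to 31.7 kcal/mol above the minimum at the reactant end of the path, in electronic energy at B3LYP-D3(BJ)/def2-SVP in the gas phase. The blind forecast of 30.0 kcal/mol for the barrier in electronic energy above the minimum at the reactant end of the path at B3LYP-D3(BJ)/def2-SVP in the gas phase was 1.7 kcal/mol too low, which counts as a hit.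

Then I return to O1-C10 and C10-C8 once more: at 98% of the stretch of the path in which the bonds change, the electronic energy at B3LYP-D3(BJ)/def2-SVP in the gas phase is 28.7 kcal/mol above the minimum at the reactant end of the path, with O1-C10 at 2.50 Å (bond order 0.06), C10-C8 at 2.70 Å (0.05).

At 98% of that stretch the path is not yet at its end: the energy there lies 5.9 kcal/mol above the minimum at the product end of the path. The whole step carries a 22.8 kcal/mol reaction energy between the minima at the two ends of the path, in electronic energy at B3LYP-D3(BJ)/def2-SVP in the gas phase. With the geometries unchanged, a better level, ωB97M-V/def2-TZVP, gives this step a reaction energy of +14.0 kcal/mol.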